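Which bonds change in the step `[H]/N=[CH:9]\[C:1](=C)[N:4](N)[NH2:3]>>C=[C:1]=[N:4]N.[H]/N=[CH:9]\[NH2:3]`, and what barrier does the step carry? Sorted by what happens to the bonds, this step stands with steps that start from one molecule, from a public data set, recomputed alike, in which likewise a carbon-nitrogen bond forms, a carbon-carbon bond breaks, a nitrogen-nitrogen bond breaks and a carbon-nitrogen single bond becomes a double bond. In the steps of one class the same bonds change and the same ones share an atom; the members have at most 9 non-hydrogen atoms. The reactant `[H]/N=[CH:9]\[C:1](=C)[N:4](N)[NH2:3]` is a single open-chain molecule built around C1. This carbon carries a methylene end through a carbon-carbon double bond, and it is singly bonded to the imine carbon C9 and to N4. C9 bears one hydrogen and a double bond to an imine nitrogen, which has a hydrogen of its own. N4 is bonded to C1 and to two amino nitrogens, one of which is N3; the three nitrogens form a short chain with N4 at its centre. In the step, N3-C9 forms, N4-N3 breaks, C1-C9 breaks, and N4-C1 rises to a double bond. At the saddle point, the reacting atoms C1, C9, N3 and N4 form a ring of four atoms. The single molecule gives two products. In `C=[C:1]=[N:4]N`, C1 bears two double bonds, one to the methylene carbon and one to N4, and N4 bears a single amino group. In `[H]/N=[CH:9]\[NH2:3]`, the new bond gives C9 the amino group of N3 beside its imine nitrogen and hydrogen. On geometries from B3LYP-D3(BJ)/def2-SVP throughout: electronic energies in the gas phase, with barriers from the minimum at the reactant end of the path. Between B3LYP/def2-SVP and B3LYP-D3(BJ)/def2-SVP this step's barrier moves by -0.1 kcal/mol: from 64.1 kcal/mol to 64.0 kcal/mol. In its class, 57 steps computed alike, the same change comes to -0.7 kcal/mol in the median and to between -1.4 kcal/mol and -0.1 kcal/mol in eight of ten: this step lies at the upper edge of that span. To estimate the barrier at B3LYP-D3(BJ)/def2-SVP of a next step computed alike, take its barrier at B3LYP/def2-SVP, add the median of the class and keep 0.7 kcal/mol as allowance; eight of ten or more of the counted steps lay inside. Left as it stands, this step's 64.1 kcal/mol at B3LYP/def2-SVP lies 0.1 kcal/mol from its barrier at B3LYP-D3(BJ)/def2-SVP; once the median is added the distance is 0.6 kcal/mol (the sum: 63.4 kcal/mol): within the allowance; here the barrier at B3LYP/def2-SVP taken as it is lies nearer than the sum. This step belongs to the 57 steps counted.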